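Let us start with what the forecaster could see: two structures, the list of bonds that change, and the level and medium in question. It could see no number from the calculation, neither an energy nor a length. We put the same step on the board: `CCC/[C:4](C)=[S+:6]/[O-:2].FC(F)(F)[C:9]#[C:8]C(F)(F)F>>CCC[C@@:4]1(C)[S:6][O:2][C:8](C(F)(F)F)=[C:9]1C(F)(F)F`. The step drawn here, read from left to right, is a 1,3-dipolar cycloaddition of a sulfine (a thiocarbonyl oxide) to an alkyne. Partner A is `CCC/[C:4](C)=[S+:6]/[O-:2]`, which bears O2, C4 and S6, and partner B is `FC(F)(F)[C:9]#[C:8]C(F)(F)F`, which bears C8 and C9.

Let us read the drawing slowly. C4 carries a methyl group and a propyl group and is doubly bonded to S6. S6 carries the positive formal charge, and O2, attached to S6, carries the negative one. C8 and C9 are the two alkyne carbons, and each bears a trifluoromethyl group. In the product C4-C9 and O2-C8 are new bonds, and a ring of five atoms closes through C4, S6, O2, C8 and C9. C4-S6 drops to a single bond, and C9-C8 ends up as the double bond of the ring.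

Now we follow the forecaster from these structures alone. The forecaster reasoned that the two trifluoromethyl groups would make the alkyne strongly electron-poor. It expected such an alkyne and a dipole of moderate stability to meet over a fairly low barrier. The forecaster reasoned that the methyl and propyl groups on C4 should hold C4-C9 slightly longer at the transition state. It expected the charge-bearing oxygen to get closer to C8, so that O2-C8 would be the shorter of the two. The forecaster reasoned that a strong release of energy should push the transition state toward the reactants, but it judged the partly formed bonds to be those of a central transition state.

We turn to the other half of the board, the calculation. The path has a single stage, and the saddle point on it has a single imaginary frequency of 345i cm-1. We begin at the carbon end of the dipole. The optimised saddle point has C4-C9 at 2.43 Å at the transition state, and the forecast of 2.28 Å for C4-C9 is 0.15 Å shorter than the calculated value and counts as a hit. At the oxygen end sits O2-C8 at 1.95 Å. The forecast of 2.15 Å for O2-C8 is 0.20 Å longer than the calculated value. For scale, the product carries C4-C9 at 1.54 Å at the product end of the path and O2-C8 at 1.34 Å.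

Now we put the ruler down. The bond orders are of Wiberg's kind, in the IAO basis and the charges are IAO charges, at B3LYP-D3(BJ)/def2-SVP. With that on the board, how far have the bonds come? The saddle point carries a C4-C9 bond order of 0.25 at the transition state and an O2-C8 bond order of 0.38. Among the bonds already present in the partners, it has a C4-S6 bond order of 1.37, a C9-C8 bond order of 2.39 and an S6-O2 bond order of 1.11. C4-C9 stands at 25% of its change in bond order, and O2-C8 stands at 33% of its change in bond order. On average the two forming bonds stand at 29% of their change in bond order, and the calculation has a synchronicity of 0.86 at the transition state. On the look of this saddle point, the blind forecast that the transition state would be central does not hold: this is an early transition state.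

What has moved between the partners by this point? Partner A has given up 0.16 e of charge at the transition state, and partner B has taken up 0.16 e of charge at the transition state. Atom by atom, O2 goes from a charge of -0.81 e on O2 at the reactant end of the path to a charge of -0.66 e on O2 at the transition state. On the alkyne, C9 goes from a charge of -0.07 e on C9 at the reactant end of the path to a charge of -0.17 e on C9 at the transition state. The orbitals of the separate molecules go on the board beside these charges. Partner A has the HOMO of partner A at -6.4 eV at B3LYP-D3(BJ)/def2-SVP and the LUMO of partner A at -1.7 eV at B3LYP-D3(BJ)/def2-SVP. Partner B has the HOMO of partner B at -9.6 eV at B3LYP-D3(BJ)/def2-SVP and the LUMO of partner B at -1.3 eV at B3LYP-D3(BJ)/def2-SVP. The gap from the HOMO of partner A to the LUMO of partner B at B3LYP-D3(BJ)/def2-SVP, 5.1 eV, is smaller than the gap from the HOMO of partner B to the LUMO of partner A at B3LYP-D3(BJ)/def2-SVP, 7.8 eV.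

That leaves the energies. Unless something else is named, an energy here is an electronic energy at ωB97M-V/def2-TZVP on geometries from B3LYP-D3(BJ)/def2-SVP in the gas phase, and a barrier is counted from the separated molecules. Across the whole step the calculation has a reaction energy of -54.3 kcal/mol in electronic energy between the separate, relaxed molecules of the two sides at ωB97M-V/def2-TZVP//B3LYP-D3(BJ)/def2-SVP in the gas phase. We now split the saddle point into its two partners: the 12.3 kcal/mol of electronic energy to distort partner A, the 14.2 kcal/mol of electronic energy to distort partner B and the electronic interaction energy of -21.9 kcal/mol between them add up to the barrier of 4.6 kcal/mol in electronic energy above the separated molecules at B3LYP-D3(BJ)/def2-SVP in the gas phase. The climb we carry away from the board is a barrier in electronic energy above the separated molecules at ωB97M-V/def2-TZVP//B3LYP-D3(BJ)/def2-SVP in the gas phase that comes to 14.8 kcal/mol. The blind forecast of 13.0 kcal/mol for the barrier in electronic energy above the separated molecules at ωB97M-V/def2-TZVP//B3LYP-D3(BJ)/def2-SVP in the gas phase lies 1.8 kcal/mol under the calculated value and counts as a hit.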